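Which bonds have to be made and broken here? Read them off the drawing: `C=C[O-:6].O=[C:8](OCc1ccccc1)[CH:9]=[CH2:1]>>C=C[O:6][CH2:1]/[CH:9]=[C:8](\[O-])OCc1ccccc1`. One bond is made, O6-C1, and the drawing has none that breaks outright. O6 carries the negative charge in the anion on the left. C1 is the methylene end of the carbon-carbon double bond, and C8 holds the ester group. In the same step C1-C9 drops to a single bond, C9-C8 rises to a double bond and the carbon-oxygen double bond at C8 drops to a single bond, and the negative charge ends up on that oxygen. As drawn, from left to right, this step is a conjugate addition to an unsaturated carbonyl compound.

Now your questions. How high is the barrier of this step? And when someone quotes you a barrier, what exactly have they quoted: which kind of energy, counted from where? Let us fix the ground: what follows is electronic energy at ωB97M-V/def2-TZVP on geometries from B3LYP-D3(BJ)/ma-def2-SVP (with p functions on hydrogen) in a conductor-like polarizable continuum model of dimethyl sulfoxide wherever nothing else is named, with each barrier counted from the separated molecules; the geometries were optimised in that medium too. The step has a 3.0 kcal/mol barrier in electronic energy above the separated molecules at ωB97M-V/def2-TZVP//B3LYP-D3(BJ)/ma-def2-SVP (with p functions on hydrogen) in a conductor-like polarizable continuum model of dimethyl sulfoxide.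

Start there and walk through the kinds of energy. What does zero-point energy do to that figure? The step now shows a 4.6 kcal/mol barrier in electronic energy with zero-point energy above the separated molecules at ωB97M-V/def2-TZVP//B3LYP-D3(BJ)/ma-def2-SVP (with p functions on hydrogen) in a conductor-like polarizable continuum model of dimethyl sulfoxide. The enthalpy of activation is the difference in enthalpy between the transition state and the starting molecules. For this step the calculation finds a 4.0 kcal/mol barrier in enthalpy above the separated molecules at ωB97M-V/def2-TZVP//B3LYP-D3(BJ)/ma-def2-SVP (with p functions on hydrogen) in a conductor-like polarizable continuum model of dimethyl sulfoxide. What about free energy? Here you meet a 16.8 kcal/mol barrier in free energy (harmonic, 1 atm) above the separated molecules at ωB97M-V/def2-TZVP//B3LYP-D3(BJ)/ma-def2-SVP (with p functions on hydrogen) in a conductor-like polarizable continuum model of dimethyl sulfoxide. Going from electronic energy to free energy (harmonic, 1 atm) at B3LYP-D3(BJ)/ma-def2-SVP (with p functions on hydrogen) in a conductor-like polarizable continuum model of dimethyl sulfoxide raises the barrier, counted from the separated molecules, by 13.8 kcal/mol. And the low modes? Handle them another way and you get a 17.4 kcal/mol barrier in free energy (low modes after Grimme, 1 atm) above the separated molecules at ωB97M-V/def2-TZVP//B3LYP-D3(BJ)/ma-def2-SVP (with p functions on hydrogen) in a conductor-like polarizable continuum model of dimethyl sulfoxide. Now change the standard state, and the count comes to a 14.9 kcal/mol barrier in free energy (harmonic, 1 M) above the separated molecules at ωB97M-V/def2-TZVP//B3LYP-D3(BJ)/ma-def2-SVP (with p functions on hydrogen) in a conductor-like polarizable continuum model of dimethyl sulfoxide. With both changes at once you read a 15.5 kcal/mol barrier in free energy (low modes after Grimme, 1 M) above the separated molecules at ωB97M-V/def2-TZVP//B3LYP-D3(BJ)/ma-def2-SVP (with p functions on hydrogen) in a conductor-like polarizable continuum model of dimethyl sulfoxide.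

Up to now every number has been counted from the separated molecules. Where else can you start? The two partners also meet in a complex at the reactant end of the path, and a count can begin there. From that complex the step has a 6.5 kcal/mol barrier in electronic energy above the complex of the two partners at ωB97M-V/def2-TZVP//B3LYP-D3(BJ)/ma-def2-SVP (with p functions on hydrogen) in a conductor-like polarizable continuum model of dimethyl sulfoxide. Staying with that complex, you read an 11.1 kcal/mol barrier in free energy (harmonic, 1 atm) above the complex of the two partners at ωB97M-V/def2-TZVP//B3LYP-D3(BJ)/ma-def2-SVP (with p functions on hydrogen) in a conductor-like polarizable continuum model of dimethyl sulfoxide. How far apart do the two zeros lie? Counted from the complex of the two partners the barrier in electronic energy at B3LYP-D3(BJ)/ma-def2-SVP (with p functions on hydrogen) in a conductor-like polarizable continuum model of dimethyl sulfoxide is 3.0 kcal/mol higher than counted from the separated molecules. Keep basis-set superposition in mind: with a double-zeta basis, partners that sit close use each other's basis functions, so the complex and the saddle point both come out a few kcal/mol too low relative to the separated molecules.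

Where does the step lead? The step has a reaction energy in electronic energy between the minima at the two ends of the path at B3LYP-D3(BJ)/ma-def2-SVP (with p functions on hydrogen) in a conductor-like polarizable continuum model of dimethyl sulfoxide that comes to 3.9 kcal/mol. The same path has a reaction energy in electronic energy between the minima at the two ends of the path at ωB97M-V/def2-TZVP//B3LYP-D3(BJ)/ma-def2-SVP (with p functions on hydrogen) in a conductor-like polarizable continuum model of dimethyl sulfoxide that comes to 1.1 kcal/mol.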